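Which bonds have to be made and broken between the labelled atoms of `CC(=O)c1ccc([C:6]#[N+:4][CH-:9]/[CH:8]=[N:7]/C)cc1>>CC(=O)c1ccc(-[c:6]2[n:7](C)[cH:8][cH:9][n:4]2)cc1`?

The step drawn here, read from left to right, is a ring closure of a C-imidoyl nitrile ylide to an imidazole.

C6-N7 is the one bond that forms, and no bond breaks.

What is the molecule on the left? It is an open chain attached to a benzene ring. C6 carries that ring, which holds an acetyl group para to C6, and C6 is triply bonded to N4. N4 bears a formal positive charge and is joined to C9, a carbon with one hydrogen and a formal negative charge. C9 is attached to C8, which has one hydrogen and a double bond to N7. N7 carries a methyl group.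

What is the molecule on the right? It is a neutral imidazole with no formal charges. Its five-membered ring holds two nitrogens and is linked through a single bond to the benzene ring with the acetyl group.

Where do the reacting atoms stand in the imidazole? C6 lies between the two nitrogens and holds no hydrogen. N7 is bonded to three carbons, the methyl carbon among them. N4 bears no substituent.

Which other bonds differ between the two drawings, taking the imidazole with alternating single and double bonds? C6-N4 is a triple bond in the ylide and a double bond in the imidazole. C8-N7 drops to a single bond. C9-C8 rises to a double bond.

A reaction energy is the difference between the reactant and the product, each at its lowest located minimum; all energies are electronic energies in the gas phase; one set of geometries, optimised at B3LYP-D3(BJ)/def2-SVP, serves both levels. At B3LYP-D3(BJ)/def2-SVP this step's reaction energy is -58.2 kcal/mol; at ωB97M-V/def2-TZVP it is -67.5 kcal/mol; that is a shift of -9.3 kcal/mol. Over 77 counted steps of this class, the median shift is -7.2 kcal/mol, with eight of ten between -8.3 kcal/mol and -6.1 kcal/mol; among those counted, this step lies under that span. For a further step of this class, its reaction energy at B3LYP-D3(BJ)/def2-SVP less 7.2 kcal/mol stands for the one at ωB97M-V/def2-TZVP, usually to within 1.1 kcal/mol, that span's farthest reach from its median; such a margin covers the move from one level to the other and says nothing of the error left at the second. This step by the rule: -58.2 kcal/mol less 7.2 kcal/mol comes to -65.4 kcal/mol; the value computed at ωB97M-V/def2-TZVP is -67.5 kcal/mol; the difference, 2.1 kcal/mol, is outside the margin; taken over unchanged, the value at B3LYP-D3(BJ)/def2-SVP would lie 9.3 kcal/mol from the one at ωB97M-V/def2-TZVP.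

How often such an estimate holds was counted on some computed cases of the class; for further cases it may hold less often.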